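`[Rh+2:4]<-1<-2<-3<-4(<-[c]5([c]1(C)[c]2([c-]4(C)[c]35C)C)C)([O:6]C(C(C)(C)C)=[O:5])<-[n:3]1c(-c2[cH:1]scc2)cc/c(=N\[H])n1CCCC(O)=O`

The ring nitrogen N3, the carboxylate oxygen O6 and the five carbons of a methyl-bearing ring sit next to the metal Rh4 in this step: `[Rh+2:4]<-1<-2<-3<-4(<-[c]5([c]1(C)[c]2([c-]4(C)[c]35C)C)C)([O:6]C(C(C)(C)C)=[O:5])<-[n:3]1c(-c2[cH:1]scc2)cc/c(=N\[H])n1CCCC(O)=O>>[Rh+2:4]<-1<-2<-3<-45(<-[O:6]=C(C(C)(C)C)[OH:5])(<-[c]6(C)[c-]4([c]1(C)[c]3(C)[c]26C)C)<-[n:3]1c(cc/c(n1CCCC(=O)O)=N\[H])-c1[c:1]5scc1`. A neural network potential named OrbMol v2 produced the energies and structures. An arrow shows a ligand atom that lends electrons to the metal, and arrows from neighbouring carbons stand for one side-on hold. In the starting complex Rh4 holds pentamethylcyclopentadienyl and pivalate. N3 belongs to a six-membered ring with two adjacent nitrogens; the other ring nitrogen carries a chain ending in a carboxylic acid, and the carbon beside it carries an imine. The ring carbon next to N3 bears a thiophene, and C1 is the thiophene carbon beside sulfur. In the drawing Rh4-C1 and H1-O5 form while C1-H1 breaks. The new bond closes a five-membered ring through Rh4, N3, two carbons and C1, and the carboxylate becomes a carboxylic acid held through O6. What happens here is a carbon-hydrogen cleavage at rhodium in which a bound carboxylate takes the hydrogen. At the start C1 is within reach of Rh4, a contact that is not drawn. How far has each bond travelled at the top of the barrier? At the top of the barrier Rh4-C1 comes to 2.23 Å; it is 2.51 Å in the starting form and 2.03 Å in the final form. C1-H1 goes from 1.08 Å in the starting form to 1.29 Å at the top of the barrier. At the top of the barrier H1-O5 is 1.34 Å, in the final form 0.98 Å. Does the hydrogen cross in a straight line between C1 and O5? At the top of the barrier the angle C1-H1-O5 comes to 171°. Does O6 stay on the metal during the crossing? Rh4-O6 runs from 2.07 Å through 2.10 Å at the top of the barrier to 2.18 Å. What shape does the metal hold around C1? At the top of the barrier the angle N3-Rh4-C1 is 77°, in the final form 77°, and at the top of the barrier the angle O6-Rh4-C1 comes to 97°. What does the passage cost? OrbMol v2 was fitted to ωB97M-V/def2-TZVPD, and a small network taught at that level on like steps corrected its electronic energies. The complex is a cation with one charge, computed without a counterion. The start is the form with one carboxylate arm free, and the cost of getting there from the chelate is not counted. Barriers start from the first minimum, as gas-phase electronic energy. The step requires a climb of 10.8 kcal/mol to the saddle point. A single starting conformer lies behind the barrier. The final form faces a return barrier of 15.6 kcal/mol. The end lies 4.8 kcal/mol below the start. Zero-point energy is missing from the electronic energies, and a hydrogen moves in this step.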